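I start with the drawing. One molecule is the three-atom chain `[CH:7]#[N+:5][NH-:8]`. C7 is a terminal carbon with one hydrogen, triply bonded to N5. N5 bears the formal plus charge. N8 stands at the other end of the chain, with one hydrogen and the formal minus charge. The other molecule is `CS(=O)(=O)/[CH:6]=[CH:4]/C`. Its double bond joins C6 and C4. C6 carries the methylsulfonyl group and one hydrogen. C4 carries the methyl group and one hydrogen.

Now the reaction. The chain has two ends, C7 and N8, and the double bond has two carbons. Each end has to bond to one of those carbons. C7, N5, N8, C6 and C4 then close a ring of five atoms. I count two ways to pair them.

I take the pairing of N8 with C6 to begin with. That is the methylsulfonyl-bearing carbon at nitrogen path, `[CH:7]#[N+:5][NH-:8].CS(=O)(=O)/[CH:6]=[CH:4]/C>>CS(=O)(=O)[C@@H:6]1[NH:8][N:5]=[CH:7][C@H:4]1C`. Here C7-C4 forms and N8-C6 forms. The product is `C[C@@H:4]1[CH:7]=[N:5][NH:8][C@H:6]1S(C)(=O)=O`, with the methylsulfonyl group on the ring carbon next to N8.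

The other pairing swaps the partners. That is the methylsulfonyl-bearing carbon at carbon path, `[CH:7]#[N+:5][NH-:8].CS(=O)(=O)/[CH:6]=[CH:4]/C>>CS(=O)(=O)[C@H:6]1[CH:7]=[N:5][NH:8][C@@H:4]1C`. Here C7-C6 forms and N8-C4 forms. The product is `C[C@H:4]1[NH:8][N:5]=[CH:7][C@@H:6]1S(C)(=O)=O`, with the methyl group on the ring carbon next to N8.

The rest of the change is common to both. C4-C6 drops to a single bond. C7-N5 is drawn triple in the reactant and double in each product.

I can now put what is open. How far have the new bonds come at each transition state? How high is each barrier? Which barrier is the smaller? Where do the two transition states differ?

I fix my terms for bonds and atoms. By bond order is meant the Wiberg bond order in the IAO basis, by charge the IAO charge, at B3LYP-D3(BJ)/def2-SVP.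

I follow the pairing of N8 with C6 up to its saddle point. How far have C7-C4 and N8-C6 come? The two forming bonds have made 27% of their change in bond order on average at the transition state of the methylsulfonyl-bearing carbon at nitrogen path. I look at the two carbons of the old double bond in that structure. They carry -0.45 e on C6 and -0.10 e on C4.

I turn to the swapped pairing. How far have C7-C6 and N8-C4 come? The two forming bonds have made 25% of their change in bond order on average at the transition state of the methylsulfonyl-bearing carbon at carbon path. The same two carbons are my next stop. The optimised structure has -0.42 e on C6 and -0.09 e on C4. I place both saddle points on the path as a whole: the transition state is early in both paths.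

Now the heights. Both paths leave from the same two molecules. Barriers are counted from the separated molecules; unless something else is named they are given in electronic energy, in the gas phase, at ωB97M-V/def2-TZVP//B3LYP-D3(BJ)/def2-SVP. I put the two saddle points side by side, and from the methylsulfonyl-bearing carbon at carbon path to the methylsulfonyl-bearing carbon at nitrogen path the barrier in electronic energy above the separated molecules at ωB97M-V/def2-TZVP//B3LYP-D3(BJ)/def2-SVP in the gas phase goes up by 1.7 kcal/mol, from 2.1 kcal/mol to 3.8 kcal/mol. On these two barriers, the methylsulfonyl-bearing carbon at carbon path is favoured over the methylsulfonyl-bearing carbon at nitrogen path, of the paths computed.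

Next, the differences between the two transition states, one question at a time. How far have the forming bonds come, path against path? The mean share of their change in bond order that the two forming bonds have made at the transition state of the methylsulfonyl-bearing carbon at carbon path, 25%, and that at the transition state of the methylsulfonyl-bearing carbon at nitrogen path, 27%, are about the same. How evenly do the two new bonds form on each path? In the calculation, the synchronicity at the transition state of the methylsulfonyl-bearing carbon at carbon path, 0.92, is larger than that at the transition state of the methylsulfonyl-bearing carbon at nitrogen path, 0.79.

I move to the ends of the chain. What charge does C7 carry? The charge on C7 at the transition state of the methylsulfonyl-bearing carbon at nitrogen path, -0.13 e, is more negative than that at the transition state of the methylsulfonyl-bearing carbon at carbon path, -0.10 e. And N8? The charge on N8 at the transition state of the methylsulfonyl-bearing carbon at carbon path, -0.36 e, is more negative than that at the transition state of the methylsulfonyl-bearing carbon at nitrogen path, -0.32 e.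

I go on to the products. Both are rings of five atoms, with the same two groups in swapped places. The reaction energy in electronic energy between the separate, relaxed molecules of the two sides at ωB97M-V/def2-TZVP//B3LYP-D3(BJ)/def2-SVP in the gas phase on the methylsulfonyl-bearing carbon at carbon path, -69.9 kcal/mol, and that on the methylsulfonyl-bearing carbon at nitrogen path, -68.9 kcal/mol, are about the same.

I take one more reading of the two barriers. The barrier in electronic energy above the separated molecules at B3LYP-D3(BJ)/def2-SVP in the gas phase on the methylsulfonyl-bearing carbon at carbon path, -2.6 kcal/mol, and that on the methylsulfonyl-bearing carbon at nitrogen path, -2.2 kcal/mol, are about the same.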